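The problem as it is set concerns the transfer of two hydrogen atoms between two molecules: `[OH:1][CH3:3].C[C:4](C(N)O)=[O:5]>>[O:1]=[CH2:3].C[CH:4](C(N)O)[OH:5]`. How high is the barrier, and how long are the four forming and breaking bonds at the saddle point? The convention in which the answer is wanted comes next. The energies are electronic energies at B3LYP-D3/TZVP in the gas phase, each side as the set optimised it, each molecule on its own: the energies and the saddle point come from the RGD1 data set, which assigned the saddle point to this reaction with a trained classifier and reports no path followed from it at a DFT level. Ours are the bond orders (Wiberg, IAO basis) and the IAO charges, at B3LYP-D3(BJ)/def2-SVP on the set's geometries.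

The solution begins with the drawn structures. In the reactant `[CH3:3][OH:1]`, H3 is bonded to C3 and H1 to O1. In the product `C[CH:4]([OH:5])C(N)O`, the former H3 is bonded to C4 and the former H1 to O5. Two bonds form, C4-H3 and O5-H1, and two bonds break, C3-H3 and O1-H1. Between the pictures C3-O1 rises to a double bond and C4-O5 drops to a single bond. The reacting atoms form a ring of six atoms at the transition state.

What can be said from the structures alone? The forecaster reasoned that a transfer of this kind, with no metal and no acid to assist, should have a barrier typical of uncatalysed cases. It expected the compact transition state and contacts of the amino and hydroxyl groups with the alcohol to bring the value toward the bottom of that range. The forecaster thought that the functional would also give low barriers for hydrogen transfer. For the geometry, the forecaster judged the transition state to be somewhat late, so that H3 should sit slightly closer to C4 than to C3. It reasoned that H1 would be slightly beyond the middle between the two oxygen atoms.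

For the height, the calculation gives a barrier of 34.1 kcal/mol above the separate reactants. On this energy, the blind forecast of 30.0 kcal/mol for the barrier lies 4.1 kcal/mol under the calculated value. The two sides differ by a reaction energy of 9.0 kcal/mol. For the back reaction there is a reverse barrier above the separate products that comes to 25.1 kcal/mol.

The geometry is the second question. The optimised saddle point has C4-H3 at 1.36 Å and O5-H1 at 1.15 Å and C3-H3 at 1.33 Å and O1-H1 at 1.25 Å at the transition state. The forecast of 1.30 Å for C4-H3 is 0.06 Å shorter than the calculated value and counts as a hit. As to the hydroxyl hydrogen, the forecast of 1.25 Å for O1-H1 is exactly the calculated value and counts as a hit.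

How far has each bond come in bond order? For the hydrogen between the two carbon atoms, at the transition state, C3-H3 and C4-H3 are about equally far along. Over all four, the four forming and breaking bonds have made 52% of their change in bond order on average at the transition state, and the saddle point is central.

Answer: a barrier of 34.1 kcal/mol above the separate reactants at B3LYP-D3/TZVP; C4-H3 at 1.36 Å and O5-H1 at 1.15 Å and C3-H3 at 1.33 Å and O1-H1 at 1.25 Å at the transition state.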